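A: The forecaster thought of one thing on seeing the structures: a bridged bicyclic lactone. The step as drawn is `CC[C@@H]1[C@@H](C)[C@H:7]2[C:5](=O)[O:2][C@@H:3]1[CH:9]=[CH:4]2>>O=[C:5]=[O:2].CC[C@@H]1[C@@H](C)[CH:7]=[CH:4][CH:9]=[CH:3]1`.

As drawn, from left to right, this step is a retro-Diels-Alder loss of carbon dioxide from the bicyclic adduct of a 2-pyrone and an alkene.

B: What can be read off the drawing alone?

A: C7 and C3 are the bridgeheads of a six-membered carbocycle, and that ring holds the double bond C4-C9. An ethyl group stands on the ring carbon next to C3, and a methyl group stands on the ring carbon next to C7. The bridge runs from C7 through the carbonyl carbon C5 to the ester oxygen O2, and from there to C3.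

B: And what has to change?

A: C7-C5 breaks and C3-O2 breaks. C5 and O2 leave as `O=[C:5]=[O:2]`, so O2-C5 rises to a double bond. What remains of the bicycle is the diene `CC[C@H]1[CH:3]=[CH:9][CH:4]=[CH:7][C@@H]1C`. In that ring C7-C4 and C9-C3 rise to double bonds, and C4-C9 drops to a single bond.

B: How did the forecaster go from there to a barrier?

A: The forecaster reasoned that the two bridge bonds would break together in a single event. It reasoned that the cost of stretching two sigma bonds at once would mainly set the barrier. It expected the large gain in entropy and the stability of the extruded carbon dioxide to offset part of that cost. The forecaster assumed that the alkyl groups would be spectators, and it expected them to lower the barrier a bit.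

B: What did it make of the two breaking bonds?

A: The forecaster judged C3-O2 to be the weaker and more polarised of the pair. It expected that bond to stretch further, with the carbon-carbon bond lagging slightly. It reasoned that a six-electron cyclic arrangement would spread the bonding change evenly around the ring. Both bonds should then stay partially broken at the saddle point.

B: Where on the path did it place that saddle point?

A: The forecaster reasoned that a strongly downhill product side would pull the transition state toward the reactant. It argued that the need to stretch two bonds would keep it near the middle. It expected a central transition state.

B: Then on to the calculation. Which energies are we talking about?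

A: The setting, unless another is named: free energy (low modes after Grimme, 1 atm), ωB97M-V/def2-TZVP//B3LYP-D3(BJ)/def2-SVP, the gas phase, with a barrier measured from the reactant at its lowest located minimum. Start with the two ends of the step: the calculation has a -14.8 kcal/mol reaction energy at ωB97M-V/def2-TZVP//B3LYP-D3(BJ)/def2-SVP in the gas phase, in free energy (low modes after Grimme, 1 atm), between the separate, relaxed molecules of the two sides.

B: Does a continuum medium touch the barrier?

A: The barrier, counted from the reactant at its lowest located minimum, falls by 1.9 kcal/mol on the way from the gas phase into the SMD (solvation model based on density) continuum model of acetonitrile, at B3LYP-D3(BJ)/def2-SVP, in electronic energy. Beside it stands one more case: the barrier, counted from the reactant at its lowest located minimum, moves by 0.9 kcal/mol on the way from the gas phase into the SMD (solvation model based on density) continuum model of toluene, at B3LYP-D3(BJ)/def2-SVP, in electronic energy: the two values count as about the same.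

B: And how high is the climb across the functionals?

A: With the saddle point and the minima on both sides kept as optimised at B3LYP-D3(BJ)/def2-SVP, the barrier in free energy (low modes after Grimme, 1 atm) above the reactant at its lowest located minimum in the gas phase comes to 28.8 kcal/mol at B3LYP-D3(BJ)/def2-SVP, 26.0 kcal/mol at B3LYP-D3(BJ)/def2-TZVP, 35.6 kcal/mol at M06-2X/6-311+G(d,p), 33.7 kcal/mol at ωB97X-D/def2-TZVP and 35.7 kcal/mol at ωB97M-V/def2-TZVP. The blind forecast of 33.0 kcal/mol for the barrier in free energy (low modes after Grimme, 1 atm) above the reactant at its lowest located minimum at ωB97M-V/def2-TZVP//B3LYP-D3(BJ)/def2-SVP in the gas phase came out 2.7 kcal/mol too low.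

B: Now the geometry. What happens to the carbon-carbon bridge bond?

A: It goes from C7-C5 measuring 1.53 Å at the reactant end of the path to C7-C5 measuring 1.78 Å at the transition state. The forecast of 2.10 Å for C7-C5 came out 0.32 Å too long.

B: And the carbon-oxygen bond?

A: Here the path runs from C3-O2 measuring 1.45 Å at the reactant end of the path to C3-O2 measuring 2.21 Å at the transition state. The forecast of 2.15 Å for C3-O2 came out 0.06 Å too short, which counts as a hit.

B: What do the charges on the departing atoms do?

A: The bond orders are of Wiberg's kind, in the IAO basis and the charges are IAO charges, at B3LYP-D3(BJ)/def2-SVP. O2 goes from a charge of -0.34 e on O2 at the reactant end of the path to a charge of -0.45 e on O2 at the transition state. C5 goes from a charge of 0.51 e on C5 at the reactant end of the path to a charge of 0.52 e on C5 at the transition state.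

B: How far has the bonding come at the saddle point?

A: The two breaking bonds show a bond order of 0.59 for C7-C5 and a bond order of 0.26 for C3-O2. The ring carries a bond order of 1.27 for C7-C4, a bond order of 1.44 for C9-C3 and a bond order of 1.44 for C4-C9. The departing unit has a bond order of 1.52 for O2-C5.

B: And as progress along each bond?

A: C7-C5 stands at 37% of its change in bond order, and C3-O2 stands at 72% of its change in bond order. The bonding change is spread less evenly than the forecaster expected, with C7-C5 lagging further behind. Along the path C3-O2 changes before C7-C5. On average the two breaking bonds stand at 54% of their change in bond order at the transition state, with a synchronicity of 0.68 at the transition state. The path has a single stage.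

B: What is the look of the saddle point, then?

A: The blind forecast that the transition state would be central holds: this is a central transition state.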